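`N=[C:6](N)[NH2:2].C[C:4](C)=[NH:5]`

Let us start with the bookkeeping of bonds. C4-N2 forms, N5-C6 forms, and C6-N2 breaks. That is what you read off when you set `N=[C:6](N)[NH2:2]` and `C[C:4](C)=[NH:5]` beside `[H]/N=[C:6](/N)[NH:5][C:4](C)(C)[NH2:2]`. Follow the atoms with me. N2 is an amino nitrogen on C6 in the starting material, and in the product it sits on C4. N5 begins as the imine nitrogen, doubly bonded to C4, and it ends up as the link between C4 and C6. What happens to C4-N5 itself? It drops to a single bond.

Which atoms take part at the saddle point? C4, N5, C6 and N2, and there the reacting atoms form a ring of four atoms.

Now you need an energy, and an energy needs a convention. Here, energies are given in electronic energy at B3LYP-D3(BJ)/def2-SVP in the gas phase, unless something else is named, and a barrier is counted from the separated molecules. How high is the saddle point at the level where the geometries were optimised? The calculation finds a barrier in electronic energy above the separated molecules at B3LYP-D3(BJ)/def2-SVP in the gas phase that comes to 49.6 kcal/mol.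

What does the same step look like at the other levels, as single points on those optimised structures? Take the closest relative by name next, the one with the dispersion term left off. For it you get a barrier in electronic energy above the separated molecules at B3LYP/def2-SVP//B3LYP-D3(BJ)/def2-SVP in the gas phase that comes to 56.7 kcal/mol. How much does that term contribute to the number? The answer is that at B3LYP-D3(BJ)/def2-SVP, in electronic energy, the D3(BJ) dispersion term lowers the barrier, counted from the separated molecules, by 7.1 kcal/mol.

Then comes the remaining level, which differs in name on both sides of the slash. The single points there yield a barrier in electronic energy above the separated molecules at ωB97M-V/def2-TZVP//B3LYP-D3(BJ)/def2-SVP in the gas phase that comes to 52.4 kcal/mol. And the shift against the geometry's own level? Going from B3LYP-D3(BJ)/def2-SVP to ωB97M-V/def2-TZVP//B3LYP-D3(BJ)/def2-SVP, in electronic energy in the gas phase, raises the barrier, counted from the separated molecules, by 2.8 kcal/mol.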